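What is the barrier of the step `C[CH:5]([C:6](O)=[O:8])[CH:3](O)[OH:9]>>O[CH:3]=[O:9].C[CH:5]=[C:6](O)[OH:8]` in two kinds of calculation, where does it stand among the steps of its class, and what is to be allowed for on a next step of that class?

In the reactant `C[CH:5]([C:6](=[O:8])O)[CH:3](O)[OH:9]`, C3 carries two hydroxyl groups and one hydrogen, and the neighbouring C5 carries a methyl group, one hydrogen and a carboxylic acid group. The steps of one class all share one pattern of changing bonds between the same elements; in this step a hydrogen-oxygen bond forms, a carbon-carbon bond breaks, a hydrogen-oxygen bond breaks, a carbon-carbon single bond becomes a double bond, a carbon-oxygen single bond becomes a double bond and a carbon-oxygen double bond becomes a single bond; the members are steps that start from one molecule, taken from two public data sets and computed anew. Of a structure only the changing bonds, and which of them have an atom in common, decide on membership; 10 non-hydrogen atoms is the largest member's size.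

One hydroxyl group on C3 consists of O9 and H9. In the carboxylic acid group, C6 holds the carbonyl oxygen O8 and a hydroxyl group. The O9-H9 bond breaks and the O8-H9 bond forms, so H9 passes from one oxygen to the other. The C3-C5 bond breaks, which divides the carbon chain into a one-carbon and a three-carbon fragment. C3-O9 rises to a double bond, C5-C6 rises to a double bond, and C6-O8 drops to a single bond. The new carbonyl group at C3 makes `[O:9]=[CH:3]O`, formic acid; the new C5-C6 double bond makes `C[CH:5]=[C:6](O)[OH:8]`, in which C6 bears two hydroxyl groups. At the saddle point the reacting atoms H9, O8, C6, C5, C3 and O9 form a ring of six atoms.

Both barriers are electronic energies in the gas phase, counted from the minimum at the reactant end of the path, on geometries from B3LYP-D3(BJ)/def2-SVP. The barrier of this step: 38.4 kcal/mol at M06-2X/def2-TZVP; 40.0 kcal/mol at ωB97M-V/def2-TZVP; the move, +1.6 kcal/mol. Its class, 36 steps computed alike, has a median of +1.7 kcal/mol for that change, with eight of ten from +0.9 kcal/mol to +2.2 kcal/mol: this step lies inside that span. Take the barrier at M06-2X/def2-TZVP of a next step computed alike and add the median of its class; the barrier at ωB97M-V/def2-TZVP should lie within 0.8 kcal/mol of that: of the steps counted, eight of ten or more bear that out. With nothing added this step's barriers at M06-2X/def2-TZVP and at ωB97M-V/def2-TZVP lie 1.6 kcal/mol apart; with the median added the sum reads 40.1 kcal/mol and misses by 0.1 kcal/mol: within the allowance. This step is one of the 36 steps counted.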